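`CCC[C:6]#[N+:5][S-:9].CC(=O)[C:8]#[CH:2]`

Propyl group on C6, acetyl group on C8, a lone hydrogen on C2: that is what sits at the reacting atoms in `CCC[C:6]#[N+:5][S-:9].CC(=O)[C:8]#[CH:2]>>CCC[c:6]1[n:5][s:9][cH:2][c:8]1C(C)=O`. The step drawn here, read from left to right, is a 1,3-dipolar cycloaddition of a nitrile sulfide to an alkyne.

Now the partners one at a time. The nitrile sulfide is a chain of three heavy atoms, C6, N5 and S9, with a triple bond between C6 and N5, a formal plus on N5 and a formal minus on the terminal S9. S9 has N5 as its one neighbour, and N5 carries no substituent of its own. The propyl chain is attached at C6 and takes no part in any bond change. The alkyne is terminal: C8 and C2 share a triple bond, C2 bears the hydrogen, and C8 is bonded to the carbonyl carbon of the acetyl group. The carbon-oxygen double bond and the methyl group of that acetyl are drawn alike on both sides of the arrow.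

Two bonds form, and the labels say which ends meet: C6-C8 joins the propyl-bearing carbon to the acetyl-bearing carbon, and S9-C2 joins the sulfur to the hydrogen-bearing alkyne carbon. No bond breaks as drawn. C6-N5 and C8-C2 are triple as drawn in the reactants and ring bonds in the product. What is new in the product is a neutral five-membered ring of C6, N5, S9, C2 and C8: C6 bears the propyl group, C8 the acetyl group, C2 its hydrogen, and the two formal charges are gone.

Gas phase, electronic energies, barriers from the complex of the two partners; the geometries come from B3LYP-D3(BJ)/def2-SVP. From the separated molecules this step's barrier at B3LYP-D3(BJ)/def2-SVP reads 0.5 kcal/mol; they first bind to a complex 11.9 kcal/mol below them, and from that complex the barriers here are counted. One caution: in a basis of this size each partner borrows the other's basis functions once the two are close, which lowers the complex and the transition state by a few kcal/mol against the separated molecules (basis-set superposition). This step's barrier is 12.4 kcal/mol at B3LYP-D3(BJ)/def2-SVP and 14.2 kcal/mol at ωB97M-V/def2-TZVP: it moves by +1.8 kcal/mol. Its class, 363 steps computed alike, has a median of +2.1 kcal/mol for that change, with eight of ten from +0.8 kcal/mol to +3.1 kcal/mol: this step lies inside that span. The barrier at B3LYP-D3(BJ)/def2-SVP with the class's median added came within 1.3 kcal/mol of the barrier at ωB97M-V/def2-TZVP in eight of ten or more of these steps: allow for as much on a next step of the class. For this step the sum is 14.5 kcal/mol and the barrier at ωB97M-V/def2-TZVP 14.2 kcal/mol: 0.3 kcal/mol apart, within the allowance; taken as it is, the barrier at B3LYP-D3(BJ)/def2-SVP misses that at ωB97M-V/def2-TZVP by 1.8 kcal/mol; this step is one of the 363 steps counted.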